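Let us start with what you can read straight off the drawing: `C[S:3]C.N#Cc1cccc([C:8](=[O:5])[O:4][OH:7])c1>>C[S:3](C)=[O:7].N#Cc1cccc([C:8]([OH:5])=[O:4])c1`. Look at the sulfur atom. S3 carries two methyl groups. Now turn to the other partner, a benzene ring with a cyano group and a peracid group, the two of them one ring carbon apart. What is attached to the reacting atoms there? C8 is bonded to the ring, carries O5 as a double bond and holds O4 by a single bond. O4 is joined to O7, and O7 bears H7.

What must change to reach the products? O7 ends up on sulfur, so S3-O7 forms and O7-O4 breaks. H7 ends up on the former carbonyl oxygen, so O7-H7 breaks and H7-O5 forms. In the drawing, C8-O5 drops to a single bond and O4-C8 rises to a double bond. As drawn, from left to right, this step is an oxidation of a sulfide or thiophene at sulfur by a peracid.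

What is still open? How high is the saddle point of this step at the level of its own geometry, and what do other levels give for that same saddle point? The saddle point and the minima on both sides were optimised at B3LYP-D3(BJ)/def2-SVP, and each other level you meet here is a single point on those geometries. The level is B3LYP-D3(BJ)/def2-SVP in the gas phase and the energies are given in electronic energy, unless something else is named; a barrier is counted from the separated molecules.

So how high is the saddle point for the geometry's own level? The calculation finds a 1.5 kcal/mol barrier in electronic energy above the separated molecules at B3LYP-D3(BJ)/def2-SVP in the gas phase. And what if you start from the pair held close? The step then shows an 11.1 kcal/mol barrier in electronic energy above the complex of the two partners at B3LYP-D3(BJ)/def2-SVP in the gas phase. Counted from the complex of the two partners the barrier in electronic energy at B3LYP-D3(BJ)/def2-SVP in the gas phase is 9.6 kcal/mol higher than counted from the separated molecules. The depth of the complex is no sharp number here: in a double-zeta basis close partners borrow each other's basis functions, and that lowers both the complex and the transition state by a few kcal/mol against the separated molecules.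

Now keep the geometries as they are and change the level. What do you get at the second level? The same saddle point carries a 1.8 kcal/mol barrier in electronic energy above the separated molecules at B3LYP-D3(BJ)/6-31G(d)//B3LYP-D3(BJ)/def2-SVP in the gas phase. And from the pair? Here you read a 9.2 kcal/mol barrier in electronic energy above the complex of the two partners at B3LYP-D3(BJ)/6-31G(d)//B3LYP-D3(BJ)/def2-SVP in the gas phase. What about the third level? The saddle point has a 14.4 kcal/mol barrier in electronic energy above the separated molecules at M06-2X/6-31G(d)//B3LYP-D3(BJ)/def2-SVP in the gas phase.

Now look at the far end of the step, the products. Where do they lie against the reactants? The geometry's own level yields a reaction energy of -31.5 kcal/mol in electronic energy between the separate, relaxed molecules of the two sides at B3LYP-D3(BJ)/def2-SVP in the gas phase. The second level yields a reaction energy of -31.7 kcal/mol in electronic energy between the separate, relaxed molecules of the two sides at B3LYP-D3(BJ)/6-31G(d)//B3LYP-D3(BJ)/def2-SVP in the gas phase. The third level yields a reaction energy of -31.5 kcal/mol in electronic energy between the separate, relaxed molecules of the two sides at M06-2X/6-31G(d)//B3LYP-D3(BJ)/def2-SVP in the gas phase.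

Back to the barrier, with each level set against the geometry's own. What is the shift at the second level? In electronic energy in the gas phase, the change from B3LYP-D3(BJ)/def2-SVP to B3LYP-D3(BJ)/6-31G(d)//B3LYP-D3(BJ)/def2-SVP moves the barrier, counted from the separated molecules, by 0.4 kcal/mol, which counts as about the same. And at the third? In electronic energy in the gas phase, the change from B3LYP-D3(BJ)/def2-SVP to M06-2X/6-31G(d)//B3LYP-D3(BJ)/def2-SVP raises the barrier, counted from the separated molecules, by 12.9 kcal/mol. Outside that comparison, for steps of this kind the more reliable ωB97M-V/def2-TZVP puts the reaction energy about 13 kcal/mol lower than M06-2X/6-31G(d) does, which would make it about -44 kcal/mol for this step. M06-2X/6-31G(d) puts the barriers of this class too high, and here B3LYP-D3(BJ)/def2-SVP happens to be the better guide: in the gas phase it gives this step an electronic barrier of 1.5 kcal/mol above the separated molecules.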